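`C[C:5](=[CH2:1])[C:6](c1ccc(F)cc1)=[N+:9]=[N-:2]`

A para-fluorophenyl group and the diazo unit are attached to C6, and its neighbour C5 carries a methyl group and the methylene end C1, in the reaction as drawn: `C[C:5](=[CH2:1])[C:6](c1ccc(F)cc1)=[N+:9]=[N-:2]>>C[C:5]1=[C:6](c2ccc(F)cc2)[N:9]=[N:2][CH2:1]1`. As drawn, from left to right, this step is a 1,5-electrocyclisation of a vinyldiazo compound to a 3H-pyrazole. In the reactant `[CH2:1]=[C:5](C)[C:6](=[N+:9]=[N-:2])c1ccc(F)cc1`, a double bond joins C1 to C5 and a single bond joins C5 to C6. The diazo unit runs on from C6 through N9, which has the formal positive charge, to the terminal N2, which has the formal negative charge. This gives an open chain of five atoms with C1 at one end and N2 at the other. The one bond that forms is C1-N2, which closes the chain into a five-membered ring. C1-C5 and C6-N9 drop to single bonds, and C5-C6 rises to a double bond. The product `C[C:5]1=[C:6](c2ccc(F)cc2)[N:9]=[N:2][CH2:1]1` has no formal charges: its new ring holds C1 as a methylene carbon bonded to N2, a double bond between N2 and N9, and a double bond between C5 and C6 that bears the methyl group at C5 and the para-fluorophenyl group at C6. Both barriers are electronic energies in the gas phase, counted from the reactant at its lowest located minimum, on geometries from B3LYP-D3(BJ)/def2-SVP. From B3LYP-D3(BJ)/def2-SVP to B3LYP-D3(BJ)/def2-TZVP this step's barrier goes from 23.8 kcal/mol to 24.0 kcal/mol: by +0.2 kcal/mol. The median move among 99 steps of its class computed alike is +0.1 kcal/mol; the middle eight tenths reach from -0.5 kcal/mol to +0.4 kcal/mol: this step lies inside that span. In the median the class hardly moves, by +0.1 kcal/mol: what matters is the allowance; for a next step computed alike expect the barrier at B3LYP-D3(BJ)/def2-TZVP within 0.6 kcal/mol of its barrier at B3LYP-D3(BJ)/def2-SVP plus the class's median: for eight of ten or more of the counted steps the allowance was enough. By themselves this step's two barriers differ by 0.2 kcal/mol; the sum with the median, 23.9 kcal/mol, is 0.1 kcal/mol off, within the allowance. This step is one of the 99 steps counted.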